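Let us write this one on the board and take our time: `Fc1ccccc1[C:5]1([C:1](=[O:9])[N-:7][Br:4])CCC1>>Fc1ccccc1[C:5]1([N:7]=[C:1]=[O:9])CCC1.[Br-:4]`. Start at C5, on the left. It is a ring carbon, and beyond its two ring neighbours it carries two groups: a phenyl ring with fluorine on the carbon next to the point of attachment, and the carbonyl carbon C1. The saturated carbocycle in the drawing has four ring atoms. C1 holds O9 by a double bond and N7 by a single bond. N7 is drawn as the anionic centre, and Br4 sits on it. On the right-hand side, N7 stands on C5, C1 stands between N7 and O9 in a chain of two double bonds, and Br4 has left as bromide. The fluorophenyl ring and the saturated ring stay on C5 on both sides.

Comparing the two sides, one bond forms, C5-N7, and two break, C5-C1 and N7-Br4. C1-N7 rises to a double bond. So C5 trades C1 for N7 as a partner, and N7 trades Br4 for C5.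

As drawn, from left to right, this step is a Hofmann rearrangement of an N-haloamide anion to an isocyanate and a halide ion.

We fix our terms next. The level is B3LYP-D3(BJ)/ma-def2-SVP (with p functions on hydrogen) in a conductor-like polarizable continuum model of water, the energies are given in electronic energy and a barrier is counted from the minimum at the reactant end of the path, unless something else is named; the geometries were optimised in that medium too. Also, by bond order is meant the Wiberg bond order in the IAO basis, by charge the IAO charge.

Now we walk along the path from the reactant end. The path runs in one stage. Where does the transition state lie? The transition state is reached at 33% of the stretch of the path in which the bonds change. Our eyes go to C5, N7 and Br4 there: once 33% of the stretch of the path in which the bonds change lies behind, the electronic energy at B3LYP-D3(BJ)/ma-def2-SVP (with p functions on hydrogen) in a conductor-like polarizable continuum model of water has come to 13.9 kcal/mol above the minimum at the reactant end of the path; C5-N7 measures 2.22 Å (bond order 0.20), C5-C1 measures 1.82 Å (0.50), N7-Br4 measures 2.52 Å (0.35).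

How high is that climb? The climb comes out as a 13.9 kcal/mol barrier above the minimum at the reactant end of the path, in electronic energy at B3LYP-D3(BJ)/ma-def2-SVP (with p functions on hydrogen) in a conductor-like polarizable continuum model of water. Beside it stands a 19.5 kcal/mol barrier above the minimum at the reactant end of the path, in electronic energy at ωB97M-V/def2-TZVP//B3LYP-D3(BJ)/ma-def2-SVP (with p functions on hydrogen) in a conductor-like polarizable continuum model of water.

How far has the change in the bonds come at that saddle point? At the transition state the three forming and breaking bonds stand, on average, at 42% of their change in bond order; under 40% counts as early and over 60% as late, so it is central; the per cent of the stretch measures something else, the place on the way. And N7-Br4, how does it stand against C5-N7 and C5-C1 at the transition state? At the transition state, C5-N7 is less advanced than N7-Br4, and N7-Br4 is further along than C5-C1 at the transition state.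

Do the bonds change together or one after the other? Along the path N7-Br4 changes before C5-N7, and along the path C5-N7 lags behind C5-C1. Where along the stretch does each bond reach the middle of its change? N7-Br4 has made half of its change by 29% of the stretch of the path in which the bonds change, C5-C1 has made half of its change by 36% of that stretch, and C5-N7 has made half of its change by 59% of that stretch.

We go on along the path and read C5-N7, C5-C1 and N7-Br4 again: once 99% of the stretch of the path in which the bonds change lies behind, the electronic energy at B3LYP-D3(BJ)/ma-def2-SVP (with p functions on hydrogen) in a conductor-like polarizable continuum model of water has come to 28.4 kcal/mol below the minimum at the reactant end of the path; C5-N7 measures 1.52 Å (bond order 0.85), C5-C1 measures 2.21 Å (0.04), N7-Br4 measures 3.23 Å (0.01).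

The path goes on beyond the point at 99% of that stretch: the energy there is still 15.8 kcal/mol above the minimum at the product end of the path. The step comes with a reaction energy of -44.2 kcal/mol between the minima at the two ends of the path, in electronic energy at B3LYP-D3(BJ)/ma-def2-SVP (with p functions on hydrogen) in a conductor-like polarizable continuum model of water.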